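`CCOC(=O)[N-:5]/[N+:8](C)=[N:1]/C.[CH:2]#[CH:6]>>CCOC(=O)[N:5]1[N:8](C)[N:1](C)[CH:2]=[CH:6]1`

`C/[N:1]=[N+:8](\C)[N-:5]c1ccc(F)cc1.[CH:2]#[CH:6]>>C[N:1]1[N:8](C)[N:5](c2ccc(F)cc2)[CH:6]=[CH:2]1`

As drawn, from left to right, either reaction is a 1,3-dipolar cycloaddition of an azimine to an alkyne.

In the ethoxycarbonyl member and the 4-fluorophenyl member alike, a chain of three nitrogens meets acetylene. N5, N8 and N1 stand in a row: N5 carries a formal negative charge, N8 a formal positive charge and a methyl group, and N1 a methyl group and a double bond to N8. Acetylene brings C2 and C6, joined by a triple bond, with one hydrogen on each carbon. Two bonds form: N1-C2 at one end of the chain and N5-C6 at the other. No bond breaks as drawn. N1-N8 drops to a single bond, C2-C6 drops to a double bond, and the formal charges on N5 and N8 are gone. The one change between the reactions is the group on N5. The ethoxycarbonyl member has an ester group there, bonded to N5 through its carbonyl carbon; the 4-fluorophenyl member has a benzene ring there, with fluorine opposite the bond to N5. That group stands directly on an atom that gains a bond in the reaction. Each product is a neutral ring of five atoms, N5, N8, N1, C2 and C6, with methyl groups on N8 and N1 and the varied group on N5.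

A gap is called only where it is larger than 1.0 kcal/mol; no structure is optimised anew for the other kind of energy: geometries and harmonic frequencies are those of B3LYP-D3(BJ)/def2-SVP; every barrier below is computed at B3LYP-D3(BJ)/def2-SVP in the gas phase; for either member a barrier is the height above the separated molecules; for the free energies every molecule counts as an ideal gas at 1 atm and 298.15 K; from two separated molecules a barrier in free energy also counts the free motion that is lost when the two move as one at the saddle point, which the electronic energy leaves out.

The ethoxycarbonyl member's barrier stands at 6.3 kcal/mol and the 4-fluorophenyl member's at 13.2 kcal/mol in electronic energy: the two lie 6.9 kcal/mol apart, and the ethoxycarbonyl member has the lower barrier.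

In free energy one finds a barrier of 18.2 kcal/mol for the ethoxycarbonyl member and of 24.5 kcal/mol for the 4-fluorophenyl member; the ethoxycarbonyl member's is the lower by 6.3 kcal/mol.

The barriers move by +11.9 kcal/mol for the ethoxycarbonyl member and by +11.3 kcal/mol for the 4-fluorophenyl member between electronic energy and free energy; the 4-fluorophenyl member's barrier less the ethoxycarbonyl member's makes a gap of +6.9 kcal/mol before the change and of +6.3 kcal/mol after, a move of 0.6 kcal/mol.

Among 532 counted pairs that 359 reactions of the class form, 13.1 kcal/mol is the median size of a barrier's move and 0.5 kcal/mol that of a gap's; eight of ten gaps move by 1.0 kcal/mol or less; 355 of the pairs have a gap that is called in electronic energy: in free energy the order is kept in 315 of these, turned round in 1 and too close to call in 39; this pair is one of those counted.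

Should a further pair of this class come up, the gap in electronic energy stands for the gap in free energy, give or take 1.0 kcal/mol in eight cases of ten; a single barrier is another matter: its median move, 13.1 kcal/mol, is at least twice the gap's, 0.5 kcal/mol; what is counted is what the change of the kind of energy does to a pair's gap, not the error of the harmonic treatment.

Worked on this pair: a move of 0.6 kcal/mol, within the allowance of 1.0 kcal/mol; the order of the two holds, with the ethoxycarbonyl member the lower in electronic energy as in free energy.

How often such an estimate holds was counted on some computed cases of the class; for further cases it may hold less often.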